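The problem as it is set: take the rearrangement `C[CH:7]1[C:9](=O)[N:2]1[C:5](N)=O>>C[CH:7]([C:5](N)=O)[N:2]=[C:9]=O`, in which one molecule gives one molecule. How high is the barrier, and what is the reaction energy? The convention for the answer is this: barriers are counted from the reactant as the data set optimised it on its own; unless something else is named they are given in electronic energy, in the gas phase, at B3LYP-D3/TZVP. The saddle point and the energies, at B3LYP-D3/TZVP, come from the RGD1 data set, which assigned the saddle point to this reaction with a trained classifier and reports no path followed from it at a DFT level; ours, on the data set's geometries, are the bond orders and charges, at B3LYP-D3(BJ)/def2-SVP.

What has to be known at the outset is which bonds change, and the drawn structures say that. In the reactant, `C[CH:7]1[C:9](=O)[N:2]1[C:5](N)=O`, the atoms C7, C9 and N2 make a ring of three; C7 carries a methyl group, C9 is a carbonyl carbon, and N2 carries the carboxamide carbon C5 outside the ring. In the product, `C[CH:7]([N:2]=[C:9]=O)[C:5](N)=O`, C5 sits on C7, and N2 and C9 belong to an isocyanate group. So C7-C5 forms, C7-C9 breaks and N2-C5 breaks, while N2-C9 rises to a double bond. The four reacting atoms C7, C9, N2 and C5 form a ring of four at the saddle point.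

How high might the climb be, judged from the structures alone? The forecaster reasoned that opening the small ring and making the isocyanate group should favour the product and pull the barrier down. The forecaster argued against this that C7 would have to bridge C9 and C5 while a carbon-carbon bond is cleaved with no ionic or radical support, and that the nitrogen would have to give up its conjugation with C5. It thought that the methyl group and the primary amide would help only slightly, and it therefore expected a high barrier.

The calculation gives a 60.2 kcal/mol barrier in electronic energy at B3LYP-D3/TZVP in the gas phase (above the reactant as the data set optimised it on its own). On the height of the climb: the blind forecast of 50.0 kcal/mol for the barrier in electronic energy at B3LYP-D3/TZVP in the gas phase (above the reactant as the data set optimised it on its own) came out 10.2 kcal/mol too low.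

What does the product side return? The calculation gives a reaction energy of -32.6 kcal/mol in electronic energy at B3LYP-D3/TZVP in the gas phase (between the molecules of the two sides, each as the data set optimised it on its own). For the back reaction it gives a reverse barrier in electronic energy at B3LYP-D3/TZVP in the gas phase (above the product as the data set optimised it on its own) that comes to 92.8 kcal/mol.

The next question is what the saddle point looks like. The forecaster expected the cleavage of C7-C9 to be the advanced event, with that bond substantially broken. The forecaster pictured N2-C5 as only moderately stretched, and it thought the isocyanate character would develop late.

The geometry found by the calculation shows 1.84 Å for C7-C5 and 1.53 Å for C7-C9 and 1.79 Å for N2-C5 at the transition state. On the ring bond: the forecast of 2.10 Å for C7-C9 came out 0.57 Å too long. On the bond from nitrogen to the carboxamide carbon: the forecast of 1.80 Å for N2-C5 came out 0.01 Å too long, which counts as a hit.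

Lengths alone do not tell how much bonding is left, and a sceptic asks for a second gauge. Its definition comes with it: charges are IAO charges and bond orders are Wiberg bond orders in the IAO basis, at B3LYP-D3(BJ)/def2-SVP on the data set's geometries. The saddle point has C7-C5 with a bond order of 0.47 at the transition state and N2-C5 with a bond order of 0.46. For the ring bond against the exocyclic one, the bond order of C7-C9 at the transition state, 0.77, is larger than that of N2-C5, 0.46. The isocyanate bond in the making appears as N2-C9 with a bond order of 1.39 at the transition state.

How far has each bond come as a share of its own change? On the new bond and the ring bond: C7-C5 has made 49% of its change in bond order, and C7-C9 has made 16% of its change in bond order. For the nitrogen-carbon bond, N2-C5 has made 55% of its change in bond order. Two comparisons are settled by these shares: C7-C5 is further along than C7-C9 at the transition state, and N2-C5 is further along than C7-C9 at the transition state. The forecaster's guess that the cleavage of C7-C9 would be the advanced event did not hold.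

Where does the saddle point stand overall? The calculation says that on average the three forming and breaking bonds stand at 40% of their change in bond order at the transition state, and this is a central transition state.

In short: a barrier of 60.2 kcal/mol in electronic energy at B3LYP-D3/TZVP in the gas phase (above the reactant as the data set optimised it on its own); a reaction energy of -32.6 kcal/mol in electronic energy at B3LYP-D3/TZVP in the gas phase (between the molecules of the two sides, each as the data set optimised it on its own).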